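`Cc1c[nH][n:5][cH:2]1`

Student: How high would you put the barrier for moving H2 from C2 to N5 in this methylpyrazole, and what does the transition state look like?

Let us take it in the order in which somebody without a computer would take it. The forecaster's opening thought on seeing `Cc1c[nH][n:5][cH:2]1` and `Cc1[cH+][nH][nH:5][c-:2]1` was that the hydrogen would have to hop between two neighbouring ring atoms. You can read the rest of the setting off the drawings yourself. C2 and N5 are directly bonded in the five-membered ring. C2-H2 breaks and N5-H2 forms. The other ring nitrogen already carries a hydrogen, so the product has two adjacent nitrogens that each bear one. C2 is drawn with a negative formal charge in the product, and another ring carbon is drawn with a positive one. The methyl group sits on the carbon next to C2 and on neither reacting atom. The three reacting atoms, C2, N5 and H2, close a ring of three atoms at the transition state.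

From there the forecaster reasoned toward the geometry. It pictured H2 roughly above the middle of the bond between C2 and N5, and it expected both partial bonds to be stretched. The forecaster argued that the hydrogen would approach the lone pair of the nitrogen at a sharp angle. It reasoned that the pi system of the ring should give essentially no help with overlap. On those grounds the shift was expected to be very unfavourable kinetically. The forecaster thought that the methyl group would matter only slightly for the barrier. It judged that the product should lie much above the reactant in energy. The forecaster concluded that the transition state should therefore lean toward the product side, and it expected the bond from carbon to H2 to be considerably stretched and the bond from nitrogen to H2 to be already fairly short.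

Now to what the calculation gives, geometry before energy. The starting structure has a C2-H2 distance of 1.09 Å at the reactant end of the path, and the finished product has an N5-H2 distance of 1.01 Å at the product end of the path. At the saddle point the calculation gives 1.19 Å for N5-H2 and 1.37 Å for C2-H2 at the transition state.

To say how far each bond has come we need bond orders, and a word on what they mean: the charges are IAO charges and the bond orders are of Wiberg's kind, in the IAO basis, at B3LYP-D3(BJ)/def2-SVP. The calculation gives N5-H2 with a bond order of 0.50 at the transition state and C2-H2 with a bond order of 0.38. Turned into progress, N5-H2 has made 56% of its change in bond order, and C2-H2 has made 60% of its change in bond order. As for the pair, at the transition state, C2-H2 and N5-H2 are about equally far along. The calculation also gives a synchronicity of 0.97 at the transition state, and the path has a single stage.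

The charges tell where the electrons sit while H2 is in flight. The calculation puts a charge of -0.08 e on C2 at the reactant end of the path and a charge of 0.14 e on H2. At the saddle point it finds a charge of -0.24 e on C2 at the transition state and a charge of 0.29 e on H2.

Your question was about the height, and for that a convention is needed: the level is ωB97M-V/def2-TZVP//B3LYP-D3(BJ)/def2-SVP in the gas phase and the energies are given in electronic energy, unless something else is named; a barrier is counted from the minimum at the reactant end of the path. The calculation gives a barrier of 79.6 kcal/mol in electronic energy above the minimum at the reactant end of the path at ωB97M-V/def2-TZVP//B3LYP-D3(BJ)/def2-SVP in the gas phase. For the step as a whole it gives a reaction energy of 48.3 kcal/mol in electronic energy between the minima at the two ends of the path at ωB97M-V/def2-TZVP//B3LYP-D3(BJ)/def2-SVP in the gas phase.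

That leaves the guesses, one at a time. On the height: the blind forecast of 72.0 kcal/mol for the barrier in electronic energy above the minimum at the reactant end of the path at ωB97M-V/def2-TZVP//B3LYP-D3(BJ)/def2-SVP in the gas phase came out 7.6 kcal/mol too low. On the bond to nitrogen: the blind forecast of 1.30 Å for N5-H2 at the transition state came out 0.11 Å too long, which counts as a hit. On the bond to carbon: the forecast of 1.40 Å for C2-H2 came out 0.03 Å too long, which counts as a hit. On where the saddle point lies along the path: the blind forecast that the transition state would be late does not hold: this is a central transition state.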